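The bonds to be made and broken are read from the labelled reaction `C[C@:4]1(c2cc(F)cc(F)c2)[CH:2]=[CH:3][O:6]1>>C/[C:4](c1cc(F)cc(F)c1)=[CH:2]/[CH:3]=[O:6]`. As drawn, from left to right, this step is a four-electron ring opening of a 2H-oxete. The one sigma bond that breaks is O6-C4, the ring bond between the oxygen and the carbon that carries the two substituents; no pair of atoms unbonded in the reactant becomes bonded in the product. The reactant is a four-membered ring of O6, C3, C2 and C4, with O6 joined to C3 and to C4 and a double bond between C2 and C3. C2 and C3 each carry one hydrogen. C4 carries a methyl group and a phenyl ring with two fluorine atoms, each meta to C4, and it is drawn as a stereocentre. The product is an open chain, an unsaturated aldehyde. O6-C3 rises to a double bond, and C3 is the aldehyde carbon. C3-C2 drops to a single bond. C2-C4 rises to a double bond, and C4 is an alkene carbon, no longer a stereocentre. Across C2-C4 the drawing places C3 trans to the methyl group. The comparison is of electronic energies in the gas phase; only the level of the energy changes: the geometries are those of B3LYP-D3(BJ)/def2-SVP; a reaction energy is the difference between the reactant and the product, each at its lowest located minimum. From B3LYP-D3(BJ)/def2-SVP to B3LYP-D3(BJ)/def2-TZVP this step's reaction energy goes from -27.6 kcal/mol to -29.9 kcal/mol; the shift is -2.3 kcal/mol. Within the class, over 319 counted steps, the shift has its median at -0.9 kcal/mol; -1.8 kcal/mol to -0.1 kcal/mol holds eight of ten; this step, one of those counted, lies under that span. Given a further step of the class, the reaction energy at B3LYP-D3(BJ)/def2-TZVP is estimated as the one at B3LYP-D3(BJ)/def2-SVP less 0.9 kcal/mol, with a margin of 0.9 kcal/mol, that span's farthest reach from its median; it is the shift's spread that the margin measures: how near either level comes to the true value is another matter. Applied to this step, the rule turns -27.6 kcal/mol into -28.5 kcal/mol (less 0.9 kcal/mol); the calculation at B3LYP-D3(BJ)/def2-TZVP has -29.9 kcal/mol, a gap of 1.4 kcal/mol, outside the margin.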